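In `[H]/[N:4]=[NH+:7]\[CH-:8]C` the carbon C8 bears a methyl group, one hydrogen and a formal negative charge, its neighbour N7 bears a hydrogen and a formal positive charge, and the terminal N4, drawn with a double bond to N7, carries one hydrogen. In `N[CH:2]=O` the carbon C2 holds an amino group, a doubly bonded oxygen and the hydrogen H2. The product `C[CH:8]([C:2](N)=O)[NH:7][NH2:4]` keeps the chain C8, N7, N4 and has the amide carbon attached at one end of it and H2 at the other. Reading the two sides against each other, C8-C2 forms, N4-H2 forms and C2-H2 breaks, and N7-N4 drops to a single bond. The three chain atoms, C2 and H2 are the reacting atoms, and at the saddle point they form a ring of five atoms. The saddle point and the minima on both sides of it were optimised at B3LYP-D3(BJ)/def2-SVP in the gas phase; every other level enters as a single point on these geometries. How high is the climb to this saddle point, and how far does the number move when the level is changed while the geometries stay? As to convention, what follows is electronic energy at B3LYP-D3(BJ)/def2-SVP in the gas phase wherever nothing else is named, with each barrier counted from the separated molecules. At the geometry's own level the calculation gives a 24.0 kcal/mol barrier in electronic energy above the separated molecules at B3LYP-D3(BJ)/def2-SVP in the gas phase. With the next functional the calculation gives a 28.5 kcal/mol barrier in electronic energy above the separated molecules at M06-2X/def2-TZVP//B3LYP-D3(BJ)/def2-SVP in the gas phase. With the remaining functional it gives a 27.3 kcal/mol barrier in electronic energy above the separated molecules at ωB97M-V/def2-TZVP//B3LYP-D3(BJ)/def2-SVP in the gas phase. Next come the shifts against the geometry's own level, in the same order of functionals. According to the calculation, going from B3LYP-D3(BJ)/def2-SVP to M06-2X/def2-TZVP//B3LYP-D3(BJ)/def2-SVP, in electronic energy in the gas phase, raises the barrier, counted from the separated molecules, by 4.6 kcal/mol. Likewise, going from B3LYP-D3(BJ)/def2-SVP to ωB97M-V/def2-TZVP//B3LYP-D3(BJ)/def2-SVP, in electronic energy in the gas phase, raises the barrier, counted from the separated molecules, by 3.3 kcal/mol.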